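`C[N+:7](C)([C@@H:6](C1CC1)[CH:4]=[CH2:5])[O-:8]>>C[N:7](C)[O:8][CH2:5]/[CH:4]=[CH:6]\C1CC1`

`CC(C)[C@@H:6]([CH:4]=[CH2:5])[N+:7](C)(C)[O-:8]>>CC(C)/[CH:6]=[CH:4]\[CH2:5][O:8][N:7](C)C`

As drawn, from left to right, either reaction is a [2,3]-Meisenheimer rearrangement of an allylic amine oxide.

Both reactions share one reacting core. N7 carries two methyl groups, the formal positive charge and the oxygen O8, which bears the formal negative charge. N7 is also bonded to C6, and C6 carries a vinyl group: C4 is bonded to C6, and C5 is the methylene end of that vinyl group. In the cyclopropyl member and the isopropyl member alike, C5-O8 forms and C6-N7 breaks. C4-C6 rises to a double bond, and C5-C4 drops to a single bond. O8 stays on N7, and both methyl groups stay there too.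

The one group that is changed sits directly on C6, an atom that gives up its bond to nitrogen. In the cyclopropyl member this group is a three-membered carbon ring, joined through one ring carbon. In the isopropyl member it is an open chain of three carbons, joined through the middle one. Neither group has a bond that forms or breaks as drawn.

Each product is a neutral molecule with a dimethylamino group on O8, O8 on C5, and the changed group on the new alkene carbon C6, drawn cis to C5 across the double bond.

The barriers are given in electronic energy, in the gas phase; either member's barrier starts from the reactant at its lowest located minimum; no structure is optimised anew for either level: the geometries are those of B3LYP-D3(BJ)/def2-SVP; gaps of 1.0 kcal/mol or less are left uncalled.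

The barriers at B3LYP-D3(BJ)/def2-SVP are 13.3 kcal/mol for the cyclopropyl member and 15.0 kcal/mol for the isopropyl member; the gap is 1.7 kcal/mol, and the lower barrier is the cyclopropyl member's.

For the cyclopropyl member the barrier at B3LYP-D3(BJ)/def2-TZVP is 15.2 kcal/mol, for the isopropyl member it is 16.0 kcal/mol: 0.8 kcal/mol apart, and so too close to call.

With the change of level the cyclopropyl member's barrier moves by +1.9 kcal/mol and the isopropyl member's by +1.0 kcal/mol; the gap, the isopropyl member's barrier less the cyclopropyl member's, goes from +1.7 kcal/mol to +0.8 kcal/mol: a move of 0.9 kcal/mol.

Over 196 counted pairs, made of 103 reactions of this class, the same change of level moves a barrier by 2.4 kcal/mol in the median and a pair's gap by 0.5 kcal/mol, sizes without sign; eight of ten gaps move by 1.2 kcal/mol or less; of the 110 pairs with a called gap at B3LYP-D3(BJ)/def2-SVP the order is the same at B3LYP-D3(BJ)/def2-TZVP for 96, the other way round for none and too close to call for 14; the class's count takes in this pair too.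

With a further pair of the class in view, what the gap is at B3LYP-D3(BJ)/def2-SVP serves as the estimate at B3LYP-D3(BJ)/def2-TZVP, and eight of ten stay within 1.2 kcal/mol of that; a single barrier is another matter: its median move, 2.4 kcal/mol, is at least twice the gap's, 0.5 kcal/mol; none of these numbers says how accurate either level is.

For this pair the gap's move is 0.9 kcal/mol: within the 1.2 kcal/mol that covers eight cases of ten; the pair's order, called at B3LYP-D3(BJ)/def2-SVP, comes too close to call at B3LYP-D3(BJ)/def2-TZVP.

How often such an estimate holds was counted on some computed cases of the class; for further cases it may hold less often.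

On the same geometries the more reliable ωB97M-V/def2-TZVP gives barriers of 24.9 kcal/mol for the cyclopropyl member and 25.3 kcal/mol for the isopropyl member.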